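`Fc1c(F)c(F)c(C[C:3]#[CH:9])c(F)c1F.C[S:4][OH:7]`

The bonds at issue are C3-H7, C9-S4 and O7-H7, in the reaction `Fc1c(F)c(F)c(C[C:3]#[CH:9])c(F)c1F.C[S:4][OH:7]>>C[S@:4](/[CH:9]=[CH:3]/Cc1c(F)c(F)c(F)c(F)c1F)=[O:7]`. As drawn, from left to right, this step is a syn addition of a sulfenic acid to an alkyne over five centres, giving the vinyl sulfoxide. Two molecules stand on the left. One, `[CH:9]#[C:3]Cc1c(F)c(F)c(F)c(F)c1F`, is an alkyne. Its terminal carbon, C9, carries one hydrogen, and its internal carbon, C3, carries a methylene group. That methylene group links the triple bond to a six-membered benzene ring, in which five ring carbons bear fluorine and the sixth bears the methylene group. The other molecule, `C[S:4][OH:7]`, is the sulfenic acid: S4 bears a methyl group and O7, and O7 bears H7. One molecule stands on the right, the vinyl sulfoxide `C[S@@:4](=[O:7])/[CH:9]=[CH:3]/Cc1c(F)c(F)c(F)c(F)c1F`. On this side C9-S4 is a new bond, joining the sulfur to the terminal carbon of the former alkyne. C3-H7 forms as well, and O7-H7 breaks: H7 passes from O7 to C3. C3-C9, a triple bond in the alkyne, stands as a double bond in the product. The sulfur-oxygen bond, drawn single in the acid, is drawn double in the sulfoxide. S4 now bears the methyl group, O7 and C9, and the drawing gives this sulfur a defined configuration. C9 bears S4 and its own hydrogen; C3 bears the former H7 and the methylene group. Across the double bond, the drawing places S4 and H7 on the same side, with S4 and the methylene group on opposite sides. The geometries come from B3LYP-D3(BJ)/def2-SVP and stay the same at both levels; by reaction energy is meant the difference between the separate, relaxed molecules of the two sides; the energies are electronic, in the gas phase. For this step the calculation gives a reaction energy of -27.1 kcal/mol at B3LYP-D3(BJ)/def2-SVP and of -32.1 kcal/mol at ωB97M-V/def2-TZVP, a shift of -5.0 kcal/mol. For this class (289 counted steps), the shift has its median at -4.4 kcal/mol; -5.1 kcal/mol to -2.8 kcal/mol holds eight of ten; this step is among those counted and lies inside that span. As to a further step of the class, the reaction energy at ωB97M-V/def2-TZVP is estimated as the one at B3LYP-D3(BJ)/def2-SVP less 4.4 kcal/mol, usually to within 1.6 kcal/mol, as far as that span reaches from the median; such a margin covers the move from one level to the other and says nothing of the error left at the second. This step by the rule: -27.1 kcal/mol less 4.4 kcal/mol comes to -31.5 kcal/mol; the calculation at ωB97M-V/def2-TZVP has -32.1 kcal/mol, a gap of 0.6 kcal/mol, inside the margin.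

How often such an estimate holds was counted on some computed cases of the class; for further cases it may hold less often.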